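Which groups sit on the reacting atoms? The reaction as drawn is `O=[C:8]=[CH:7]F.C1CC([CH:3]=[O:9])C1>>O=[C:8]1[C@H:7](F)[C@H:3](C2CCC2)[O:9]1`. C7 carries a fluorine and a hydrogen and is doubly bonded to C8. Besides C7, C8 carries only the unlabelled oxygen, again by a double bond, so C8 stands between two double bonds. These atoms make up the ketene. In the other reactant, C3 is the carbon of the aldehyde group: it carries a hydrogen and the cyclobutyl ring, and it is doubly bonded to O9.

What has to connect to reach the product? The product `O=[C:8]1[O:9][C@@H:3](C2CCC2)[C@H:7]1F` holds a lactone: a four-membered ring of three carbons and one oxygen, with a carbonyl group in the ring and the cyclobutyl ring as a substituent. Reading round the lactone ring gives C8, C7, C3 and O9. C7-C3 forms and joins the fluorine-bearing carbon to the aldehyde carbon. C8-O9 forms and joins the aldehyde oxygen to the central carbon of the ketene.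

What becomes of the double bonds? C7-C8 drops to a single bond, and C3-O9 drops to a single bond. The double bond between C8 and the unlabelled oxygen remains as drawn and becomes the carbonyl group of the lactone. No atom leaves: everything in the two reactants is found in the product, and the cyclobutyl ring is carried along unchanged as drawn.

What is new at the carbons? In the product, C7 is bonded to the fluorine, a hydrogen, C8 and C3. C3 is bonded to O9, C7, a hydrogen and the cyclobutyl ring. The product is drawn with a defined configuration at both of these carbons.

How high is the barrier of this step?

Energies are electronic, at B3LYP-D3(BJ)/def2-SVP; the barrier is counted from the complex of the two partners; each number in a solvent rests on single points at the gas-phase geometries and is set against the gas phase; 0.5 kcal/mol or less counts as about the same.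

The calculation gives this step a barrier of 18.1 kcal/mol in the gas phase.

With the conductor-like model, acetonitrile lowers the barrier by 2.0 kcal/mol; toluene lowers it by 1.1 kcal/mol.

With SMD, acetonitrile lowers the barrier by 2.3 kcal/mol; toluene lowers it by 1.1 kcal/mol.

The conductor-like model and SMD lie within 0.5 kcal/mol of each other in the barrier, for each solvent.

By charge is meant the IAO charge.

The labelled atoms are the ketene carbons C7 and C8 and the aldehyde atoms C3 and O9; at them C7-C3 and C8-O9 form, and C7-C8 and C3-O9 each drop to a single bond.

Signs aside, the labelled atoms bear 0.18 e less charge at the transition state than at the reactant end of the path.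

Take 100 steps computed alike whose labelled atoms bear over 0.10 e less charge, signs aside, at the transition state: acetonitrile in the conductor-like model lowers the barrier in 31 of them, leaves it about the same in 35 and raises it in 34; this step is among the 31 with the lower barrier; in SMD acetonitrile lowers this step's barrier.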